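A: Take the drawing as it stands: `CO[C@@H]1[C@@H](C#N)[C@@H:9]2[CH:4]=[CH:8][C@H:6]1[N:7]=[N:5]2>>CO[C@@H]1[C@@H](C#N)[CH:9]=[CH:4][CH:8]=[CH:6]1.[N:7]#[N:5]`. The forecaster's first thought was that the very strong triple bond of dinitrogen should pull the whole fragmentation along.

B: What is the step called?

A: The step drawn here, read from left to right, is a retro-Diels-Alder loss of dinitrogen from the bridged adduct of an azine and an alkene or allene.

B: Read me the bonds off the drawing.

A: The carbon skeleton is a six-membered ring. N7 and N5 form a two-atom bridge between C6 and C9. C6-N7 and N5-C9 break in the same step. C9-C4 and C6-C8 rise to double bonds, N7-N5 rises to a triple bond, and C4-C8 drops to a single bond. The methoxy group stands on the ring carbon bonded to C6, and the cyano group stands on the ring carbon bonded to C9.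

B: What did the forecaster make of those two groups?

A: It reasoned that neither group would be directly conjugated with the forming diene at the transition state. It expected them to have a small effect on the barrier.

B: And the rest of the driving force?

A: Beside the triple bond, the forecaster expected a gain of conjugation across the new diene. It judged that the fragmentation should be strongly exothermic.

B: What should that mean for the transition state?

A: The forecaster reasoned that the transition state should still resemble the reactant. It concluded that the transition state would be early.

B: And the two carbon-nitrogen bonds?

A: The forecaster expected them to be stretched beyond a normal single bond and still short of severed.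

B: The barrier?

A: The forecaster assumed that dinitrogen would be a very good leaving fragment. It expected the barrier to be eased by that.

B: Now the optimised structures. Where do those bonds start?

A: The reactant end of the path has a C6-N7 distance of 1.52 Å at the reactant end of the path and an N5-C9 distance of 1.53 Å.

B: And what has become of C6-N7 at the saddle point?

A: The transition state has a C6-N7 distance of 1.81 Å at the transition state. The forecast of 2.05 Å for C6-N7 came out 0.24 Å too long.

B: The other side of the bridge?

A: There the calculation finds an N5-C9 distance of 1.82 Å. The forecast of 2.10 Å for N5-C9 came out 0.28 Å too long.

B: Those are distances. Now the bonding itself.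

A: By bond order is meant the Wiberg bond order in the IAO basis, by charge the IAO charge, at B3LYP-D3(BJ)/def2-SVP. The two carbon-nitrogen bonds come out with a C6-N7 bond order of 0.60 at the transition state and an N5-C9 bond order of 0.59.

B: And the bonds that remain?

A: The ring offers a C6-C8 bond order of 1.24, a C9-C4 bond order of 1.25 and a C4-C8 bond order of 1.60. The nitrogen pair has an N7-N5 bond order of 2.33.

B: Where does that put the step on its path?

A: On average the two breaking bonds stand at 36% of their change in bond order. On the position of the saddle point, the blind forecast that the transition state would be early holds: this is an early transition state.

B: One stage or several?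

A: The path runs in one stage, and along the path N5-C9 and C6-N7 change together. The computed structure also has a synchronicity of 0.99 at the transition state.

B: What about the charges on the four atoms that lose those bonds?

A: C6 carries -0.08 e on C6 at the reactant end of the path, then -0.09 e on C6 at the transition state. N7 has -0.10 e on N7 at the reactant end of the path, then -0.07 e on N7 at the transition state. N5 shows -0.09 e on N5 at the reactant end of the path, then -0.06 e on N5 at the transition state. C9 bears -0.05 e on C9 at the reactant end of the path, then -0.07 e on C9 at the transition state.

B: That leaves the energy.

A: Unless something else is named, barriers are counted from the minimum at the reactant end of the path and given in electronic energy, in the gas phase, at PBE0-D3(BJ)/def2-TZVP//B3LYP-D3(BJ)/def2-SVP. The step as a whole comes to a -32.5 kcal/mol reaction energy between the minima at the two ends of the path, in electronic energy at PBE0-D3(BJ)/def2-TZVP//B3LYP-D3(BJ)/def2-SVP in the gas phase.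

B: And how high is the climb?

A: Level after level on the same structures (the saddle point and the minima on both sides, from B3LYP-D3(BJ)/def2-SVP), the barrier in electronic energy above the minimum at the reactant end of the path in the gas phase reads 6.3 kcal/mol at B3LYP-D3(BJ)/def2-SVP, 4.9 kcal/mol at B3LYP-D3(BJ)/def2-TZVP, 9.5 kcal/mol at ωB97M-V/def2-TZVP, 11.2 kcal/mol at ωB97X-D/def2-SVP and 8.9 kcal/mol at PBE0-D3(BJ)/def2-TZVP. The blind forecast of 31.0 kcal/mol for the barrier in electronic energy above the minimum at the reactant end of the path at PBE0-D3(BJ)/def2-TZVP//B3LYP-D3(BJ)/def2-SVP in the gas phase came out 22.1 kcal/mol too high. With the geometries unchanged, a better level, ωB97M-V/def2-TZVP, gives this step a reaction energy of -40.2 kcal/mol.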